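`C[CH:7]([NH:9][CH:4](N)N)[CH3:1]`

Which bonds change when this small molecule with three nitrogens splits off methane, and what barrier does the step carry?

The ring of atoms in which the bonds change has five atoms at the saddle point, C1, C7, N9, C4 and H4, and it belongs to the step `C[CH:7]([NH:9][CH:4](N)N)[CH3:1]>>C/[CH:7]=[NH+:9]/[C-:4](N)N.[CH4:1]`. In this step a carbon-hydrogen bond forms, a carbon-carbon bond breaks, a carbon-hydrogen bond breaks and a carbon-nitrogen single bond becomes a double bond; the steps of its class, steps that start from one molecule, taken from two public data sets and computed anew, all share this pattern of bonds between the same elements. For the class it counts which bonds change and which of them share an atom, nothing else in the molecule; no member has more than 9 non-hydrogen atoms.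

Let us take the reactant atom by atom. It is saturated and has no ring. C7 carries C1 as a methyl group, a second methyl group, one hydrogen and N9. N9 is an amine nitrogen with one hydrogen, and it links C7 to C4. C4 carries H4, N9 and two amino groups, which puts three nitrogens on that one carbon.

Now the changes. C4-H4 breaks, and C7-C1 breaks. C1-H4 forms, which gives C1 four hydrogens in the methane `C`. C7-N9 rises to a double bond. In the other product, `C/[CH:7]=[NH+:9]/[C-:4](N)N`, C7 bears a methyl group and one hydrogen, N9 bears one hydrogen and a formal positive charge, and C4 bears the two amino groups and a formal negative charge.

Both barriers count from the minimum at the reactant end of the path, at B3LYP-D3(BJ)/def2-SVP, with geometries and harmonic frequencies of that level, as an ideal gas at 298.15 K and 1 atm; in this class one molecule passes through the saddle point. A free energy of activation holds more than the electronic barrier: the changes in zero-point energy and thermal enthalpy, and the entropy change times minus the temperature. For this step the calculation gives 75.9 kcal/mol in electronic energy and 69.0 kcal/mol in free energy: its correction is -6.9 kcal/mol. The entropy term alone comes to -1.2 kcal/mol: a single molecule keeps its translation and nearly all its rotation on the way to the saddle point. Among 38 steps of this class the correction runs from -7.3 kcal/mol to -3.7 kcal/mol in four cases of five, with -5.9 kcal/mol as its median; the step told here lies inside that range. To estimate a further step of this class, take 5.9 kcal/mol off its electronic barrier and expect to be within 2.2 kcal/mol, as for at least four in five counted steps. For this step the median correction gives 70.0 kcal/mol, the computed barrier 69.0 kcal/mol: a gap of 1.0 kcal/mol, inside the margin.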